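On the pyridine ring of `[CH:6](=[CH2:8])CN(C(c1ccccc1C)=O)c1nccc([c:4]1)C#CCC(C)C>>c1cnc2[c:4](c1C#CCC(C)C)[CH2:8][CH:6]CN2C(=O)c1ccccc1C`, the radical carbon C4 stands between the ring carbon that bears the amide nitrogen and the ring carbon that bears the alkynyl chain. The amide nitrogen also carries a benzoyl group with an ortho methyl group, and an allyl group whose inner alkene carbon is C6 and whose terminal methylene carbon is C8. The change drawn is an attack of an aryl radical on an allyl group that makes a six-membered ring. C8-C4 forms and C8-C6 becomes single. The product carries its radical centre on C6.

The forecaster reasoned that an aryl radical with its electron in an in-plane orbital would be very reactive. The ring nitrogen should make the radical somewhat more electrophilic, which would suit attack on an unactivated alkene. Trading a carbon-carbon pi bond for a strong aryl-alkyl bond should be strongly exothermic. From the structures one would expect an early transition state with a long forming bond. The forecaster assumed that the tether would tighten the forming bond and compress the approach angle at C8. The forecaster argued that closing the ring would freeze only a few soft rotations.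

The allyl group shows a C8-C6 length of 1.32 Å at the path's start and C8-C6 measuring 1.34 Å at the transition state. The forming bond appears with C8-C4 of length 2.36 Å at the saddle. The forecast of 2.30 Å for C8-C4 is 0.06 Å shorter than the calculated value.

Now the energies: the zero is the starting minimum, with gas-phase free energy (1 atm, 298 K, low modes after Grimme). The source of structures and energies is OrbMol v2, which is a neural network potential. The ring closure has a barrier that comes to 4.1 kcal/mol. The blind guess of 8.0 kcal/mol for the barrier lies 3.9 kcal/mol over the calculated value. For the overall step, the computation returns a reaction energy of -41.1 kcal/mol from the first minimum to the last. The new ring shows C8-C4 at 1.51 Å at the product end and C8-C6 measuring 1.49 Å in the path's last minimum. The barrier comes from a single initial conformer. The potential was built to copy ωB97M-V/def2-TZVPD.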